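In `C[C:1]#[N+:7][CH2-:5].C[C:2]#[C:9]c1cccnc1>>C[C:1]1=[N:7][CH2:5][C:2](C)=[C:9]1c1cccnc1`, which bonds have to be made and broken, and how high is the barrier of this step?

As drawn, from left to right, this step is a 1,3-dipolar cycloaddition of a nitrile ylide to an alkyne. Two bonds form, C1-C9 and C5-C2, and the drawing marks none as breaking. C9-C2 is the triple bond of the alkyne `C[C:2]#[C:9]c1cccnc1` and a double bond in the product. In the ylide `[CH2-:5][N+:7]#[C:1]C`, the terminal carbon C5 is a methylene bearing the formal negative charge, and it is bonded to N7, which bears the formal positive charge. N7 is triply bonded to C1, the other end of the ylide, and C1 carries a methyl group. On the alkyne, C2 carries a methyl group, and C9 carries a pyridine ring, attached through the ring carbon meta to the ring nitrogen. The product `C[C:1]1=[N:7][CH2:5][C:2](C)=[C:9]1c1cccnc1` has a new five-membered ring of C1, N7, C5, C2 and C9, and it bears no formal charge. C1 now bears a double bond to N7, and C5 is a ring methylene.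

B3LYP-D3(BJ)/def2-SVP, gas phase, for energies, geometries and harmonic frequencies alike; in this class two molecules meet at the saddle point, and both barriers count from the separated molecules. A barrier with zero-point energy is the electronic barrier plus the change in the energy that vibrations retain at absolute zero. The electronic barrier of this step, 6.1 kcal/mol, becomes 6.7 kcal/mol with zero-point energy: the correction amounts to +0.6 kcal/mol. Among 167 steps of this class the correction runs from +0.5 kcal/mol to +1.2 kcal/mol in four cases of five, with +0.9 kcal/mol as its median; the step told here lies inside that range. A margin of 0.4 kcal/mol around the electronic barrier plus 0.9 kcal/mol took in at least four in five of these steps: keep it for a further step. Checked on this step itself: 7.0 kcal/mol from the rule, 6.7 kcal/mol from the calculation, a distance of 0.3 kcal/mol, inside the margin.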